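The forecaster saw only the drawn structures, the bonds that change, the level and the medium; it saw no number of the calculation. The step it looked at is `CC(=O)[C@:2](C)([CH3:8])[N+:1](C)(C)[O-:3]>>CC(=O)[C:2](C)=[CH2:8].C[N:1](C)[OH:3]`.

As drawn, from left to right, this step is a Cope elimination.

What do the structures show? C2 carries an acetyl group, a methyl group, the methyl carbon C8 and N1. N1 also carries two methyl groups and O3, with the formal positive charge on N1 and the negative one on O3. H8-O3 forms, H8-C8 breaks and C2-N1 breaks, while C8-C2 rises to a double bond. The N1-O3 link stays in the hydroxylamine on the right, and the acetyl group stays on C2 in the unsaturated ketone.

How high a barrier could one judge from that alone? The forecaster reasoned that the quaternary centre at C2 would raise the reactant and that flattening at C2 would give this back. It expected the acetyl group to lower the transition state through conjugation with the forming double bond. Against this, the forecaster argued that the acetyl group would disfavour positive charge at C2. It also thought that the oxide oxygen would need a stretched carbon-hydrogen bond for the proton to move. The forecaster concluded that the barrier would lie moderately below that of a simple unbranched amine oxide.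

What shape should the saddle point have? The forecaster pictured C2-N1 stretched beyond a normal single bond and still unbroken. It expected H8 to be shared between C8 and O3. The forecaster judged that bond making and bond breaking would stand level and that the saddle point would sit centrally on the path.

Now the calculation, with the carbon-nitrogen bond as the first question. This bond begins with C2-N1 at 1.60 Å at the reactant end of the path and next comes C2-N1 at 2.34 Å at the transition state. The forecast of 2.05 Å for C2-N1 is 0.29 Å shorter than the calculated value.

Where does the hydrogen stand? On its carbon side the calculation has H8-C8 at 1.10 Å at the reactant end of the path, and then H8-C8 at 1.26 Å at the transition state. The oxygen side comes with H8-O3 at 1.35 Å. The forecast of 1.30 Å for H8-O3 is 0.05 Å shorter than the calculated value and counts as a hit.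

How much energy does all this take? The level is ωB97X-D/def2-TZVP//B3LYP-D3(BJ)/def2-SVP in the gas phase and the energies are given in free energy (harmonic, 1 M), unless something else is named; a barrier is counted from the minimum at the reactant end of the path. The step as a whole carries a -9.1 kcal/mol reaction energy in free energy (harmonic, 1 M) between the minima at the two ends of the path at ωB97X-D/def2-TZVP//B3LYP-D3(BJ)/def2-SVP in the gas phase. For the climb itself, the barrier in free energy (harmonic, 1 M) above the minimum at the reactant end of the path in the gas phase, always with the saddle point and the minima on both sides as optimised at B3LYP-D3(BJ)/def2-SVP, comes to 7.7 kcal/mol at B3LYP-D3(BJ)/def2-SVP, 20.9 kcal/mol at M06-2X/6-31G(d), 19.7 kcal/mol at ωB97M-V/def2-TZVP, 14.5 kcal/mol at ωB97X-D/def2-SVP and 16.4 kcal/mol at ωB97X-D/def2-TZVP. The blind forecast of 24.5 kcal/mol for the barrier in free energy (harmonic, 1 M) above the minimum at the reactant end of the path at ωB97X-D/def2-TZVP//B3LYP-D3(BJ)/def2-SVP in the gas phase lies 8.1 kcal/mol over the calculated value.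

The remaining question is the look of the saddle point. The charges are IAO charges and the bond orders are of Wiberg's kind, in the IAO basis, at B3LYP-D3(BJ)/def2-SVP. Around the moving hydrogen the calculation has a bond order of 0.34 for H8-O3 at the transition state and a bond order of 0.55 for H8-C8. Among the heavy atoms it has a bond order of 0.27 for C2-N1 and a bond order of 1.29 for C8-C2. Set against the two ends of the path, H8-O3 stands at 40% of its change in bond order, and H8-C8 stands at 42% of its change in bond order. Along the path H8-C8 and H8-O3 change together. For the carbon-nitrogen bond, C2-N1 stands at 68% of its change in bond order at the transition state, and C2-N1 is further along than H8-C8 at the transition state. The breaking of C2-N1 thus runs ahead of the making of H8-O3, whereas the forecaster had expected making and breaking to stand level. The path runs in two stages through a single transition state, with no minimum between them. On average the three forming and breaking bonds stand at 50% of their change in bond order at the transition state. The blind forecast that the transition state would be central holds: the saddle point is central.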